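I start from the drawing: `O=C1CC[N+:7](=[CH2:5])[N-:1]1.COC(=O)O[CH:4]=[CH2:6]>>COC(=O)O[C@H:4]1[N:1]2C(=O)CC[N:7]2[CH2:5][CH2:6]1`. C5-C6 forms and N1-C4 forms. C5-N7 drops to a single bond, and C6-C4 drops to a single bond. I check the atoms one by one. N1 carries the formal negative charge and N7 the formal positive charge. C5 is the methylene end on N7. On the other molecule, C4 bears the methoxycarbonyloxy group and C6 is the bare methylene end. C5 meets C6 and N1 meets C4, so a new ring closes through N1, C4, C6, C5 and N7. The product as drawn holds two five-membered rings.

The step drawn here, read from left to right, is a 1,3-dipolar cycloaddition of an azomethine imine to an alkene.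

Now the questions. What number do I call the barrier of this saddle point? How far does that number move when I change the kind of energy? What happens at the standard state? I take these in order and settle each one before the next.

I fix my convention now: unless something else is named, an energy here is an electronic energy at ωB97M-V/def2-TZVP on geometries from B3LYP-D3(BJ)/def2-SVP in the gas phase and a barrier is counted from the separated molecules. For the saddle point I write down a 9.3 kcal/mol barrier at ωB97M-V/def2-TZVP//B3LYP-D3(BJ)/def2-SVP in the gas phase, in electronic energy, above the separated molecules. That is my starting number.

Zero-point energy is the vibrational energy that a molecule keeps even at absolute zero, a term that the bare electronic energy leaves out. I put that term in. Going from electronic energy to electronic energy with zero-point energy at B3LYP-D3(BJ)/def2-SVP in the gas phase raises the barrier, counted from the separated molecules, by 1.8 kcal/mol. At my main settings I now hold an 11.1 kcal/mol barrier at ωB97M-V/def2-TZVP//B3LYP-D3(BJ)/def2-SVP in the gas phase, in electronic energy with zero-point energy, above the separated molecules.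

Enthalpy is my next stop. Here I note a 10.2 kcal/mol barrier at ωB97M-V/def2-TZVP//B3LYP-D3(BJ)/def2-SVP in the gas phase, in enthalpy, above the separated molecules. Going from electronic energy to enthalpy at B3LYP-D3(BJ)/def2-SVP in the gas phase moves the barrier, counted from the separated molecules, by 0.9 kcal/mol: the two values count as about the same.

What about free energy? I begin with the harmonic treatment. The calculation gives a 25.5 kcal/mol barrier at ωB97M-V/def2-TZVP//B3LYP-D3(BJ)/def2-SVP in the gas phase, in free energy (harmonic, 1 atm), above the separated molecules. Going from electronic energy to free energy (harmonic, 1 atm) at B3LYP-D3(BJ)/def2-SVP in the gas phase raises the barrier, counted from the separated molecules, by 16.2 kcal/mol.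

Next the low modes get their own treatment. I write down a 25.5 kcal/mol barrier at ωB97M-V/def2-TZVP//B3LYP-D3(BJ)/def2-SVP in the gas phase, in free energy (low modes after Grimme, 1 atm), above the separated molecules. Going from electronic energy to free energy (low modes after Grimme, 1 atm) at B3LYP-D3(BJ)/def2-SVP in the gas phase raises the barrier, counted from the separated molecules, by 16.2 kcal/mol.

One choice remains, the standard state. I switch it and go back to the harmonic treatment. Now I have a 23.6 kcal/mol barrier at ωB97M-V/def2-TZVP//B3LYP-D3(BJ)/def2-SVP in the gas phase, in free energy (harmonic, 1 M), above the separated molecules. Going from electronic energy to free energy (harmonic, 1 M) at B3LYP-D3(BJ)/def2-SVP in the gas phase raises the barrier, counted from the separated molecules, by 14.3 kcal/mol.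

I do the same with the low modes treated after Grimme. That entry is a 23.6 kcal/mol barrier at ωB97M-V/def2-TZVP//B3LYP-D3(BJ)/def2-SVP in the gas phase, in free energy (low modes after Grimme, 1 M), above the separated molecules. Going from electronic energy to free energy (low modes after Grimme, 1 M) at B3LYP-D3(BJ)/def2-SVP in the gas phase raises the barrier, counted from the separated molecules, by 14.3 kcal/mol.

That settles the climb. Where does the step lead? I look at the two ends of the path.

The path shows a -31.4 kcal/mol reaction energy at B3LYP-D3(BJ)/def2-SVP in the gas phase, in electronic energy, between the minima at the two ends of the path.

The step has a -35.8 kcal/mol reaction energy at ωB97M-V/def2-TZVP//B3LYP-D3(BJ)/def2-SVP in the gas phase, in electronic energy, between the minima at the two ends of the path.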